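`C#CC1=CC[O:7][CH2:5]1`

Let us start, as always, with the bonds. C5-H5a breaks, C5-H5b breaks, and H5b-H5a forms. Both hydrogens leave from one and the same carbon, and they leave as a pair. Here is the whole step with its labels: `C#CC1=CC[O:7][CH2:5]1>>C#CC1=CC[O+:7]=[C-:5]1.[H][H]`.

Look at the starting material, `C#CC1=CC[O:7][CH2:5]1`. It is a five-membered ring with one oxygen in it, one double bond between two ring carbons, and an ethynyl group on one of those carbons. Where does C5 sit? Between the oxygen O7 and the carbon that carries the ethynyl group. It is a methylene carbon, and H5a and H5b are its two hydrogens.

What remains once they are gone? You get `C#CC1=CC[O+:7]=[C-:5]1` and `[H][H]`. In the drawn product C5 has only two neighbours and a formal negative charge, O7 has a formal positive charge, and O7-C5 rises to a double bond.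

What do the reacting atoms look like at the saddle point? C5, H5a and H5b form a three-membered ring there, while the changing bond to O7 lies outside that ring.

Now you can put the questions. How high is the barrier for pushing two hydrogens off one carbon? And how does the number depend on the level that is asked? Before any energy you need the convention: barriers are counted from the minimum at the reactant end of the path; unless something else is named they are given in electronic energy, in the gas phase, at B3LYP-D3(BJ)/def2-SVP. That level is also the one at which the geometries were optimised.

Take the barriers in turn. In the calculation, with the saddle point and the minima on both sides kept as optimised at B3LYP-D3(BJ)/def2-SVP, the barrier in electronic energy above the minimum at the reactant end of the path in the gas phase comes to 81.6 kcal/mol at B3LYP-D3(BJ)/def2-SVP, 82.3 kcal/mol at B3LYP/def2-SVP and 89.9 kcal/mol at M06-2X/def2-TZVP.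

Next the reaction energies, level by level. For the geometry's own level you find a 69.7 kcal/mol reaction energy in electronic energy between the minima at the two ends of the path at B3LYP-D3(BJ)/def2-SVP in the gas phase. The second level yields a 69.2 kcal/mol reaction energy in electronic energy between the minima at the two ends of the path at B3LYP/def2-SVP//B3LYP-D3(BJ)/def2-SVP in the gas phase. The third has a 69.8 kcal/mol reaction energy in electronic energy between the minima at the two ends of the path at M06-2X/def2-TZVP//B3LYP-D3(BJ)/def2-SVP in the gas phase.

Now the shifts of the barrier, in the same order of levels. For the second level, set against B3LYP-D3(BJ)/def2-SVP, B3LYP/def2-SVP//B3LYP-D3(BJ)/def2-SVP moves the barrier, counted from the minimum at the reactant end of the path, by 0.7 kcal/mol, which counts as about the same, both in electronic energy in the gas phase. And for the third, set against B3LYP-D3(BJ)/def2-SVP, M06-2X/def2-TZVP//B3LYP-D3(BJ)/def2-SVP raises the barrier, counted from the minimum at the reactant end of the path, by 8.3 kcal/mol, both in electronic energy in the gas phase.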